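What separates the two computed barriers of this step on one set of geometries, does the step go with its class, and what is to be allowed for on a next step of that class? The reactant on the left of `N#[C:7][CH2:6][C:1](N)(N)[NH2:8]>>N[C:1](N)=[CH2:6].N#[C:7][NH2:8]` bears three amino groups on C1, one of them N8, and next to C1 the methylene carbon C6 carries the cyano group, whose carbon is C7. The bonds that change in this step: a carbon-nitrogen bond forms, a carbon-carbon bond breaks, a carbon-nitrogen bond breaks and a carbon-carbon single bond becomes a double bond; the members of its class, steps that start from one molecule, drawn from two public data sets and recomputed here, share this pattern. Membership goes by the changing bonds and by which of them share an atom, not by what else the molecule bears; the largest member has 10 non-hydrogen atoms. N8 bears two hydrogens, as do the other two amino nitrogens, and C6 bears two as well. In the drawing, N8 and C7 stand apart, with C1 and C6 between them. The new N8-C7 bond joins them. C1-N8 breaks, and C6-C7 breaks. At the saddle point the reacting atoms C1, C6, C7 and N8 form a ring of four atoms. One molecule gives two. C1-C6 rises to a double bond in the alkene `[CH2:6]=[C:1](N)N`, where C1 now bears two amino groups and C6 is a terminal methylene carbon. C7 now bears N8 in cyanamide `N#CN`, an amino group on a cyano carbon. Barriers from the minimum at the reactant end of the path, in electronic energy, in the gas phase, on geometries optimised at B3LYP-D3(BJ)/def2-SVP. From B3LYP/def2-SVP to B3LYP-D3(BJ)/def2-SVP this step's barrier goes from 58.5 kcal/mol to 58.2 kcal/mol: by -0.3 kcal/mol. Eight of ten of the 419 steps of its class computed alike show a move between -1.5 kcal/mol and +0.1 kcal/mol, with a median of -0.5 kcal/mol: this step lies inside that span. The class's median move is small, -0.5 kcal/mol, so it is the allowance that counts; for a next step of this class computed alike, add the class's median to its barrier at B3LYP/def2-SVP and allow 1.0 kcal/mol either way for the barrier at B3LYP-D3(BJ)/def2-SVP: of the steps counted, eight of ten or more bear that out. Taken as it is, this step's barrier at B3LYP/def2-SVP misses the one at B3LYP-D3(BJ)/def2-SVP by 0.3 kcal/mol; the class's median added gives a sum of 58.0 kcal/mol, 0.2 kcal/mol away: within the allowance. This step belongs to the 419 steps counted.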